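Notes to self on the splitting of `C[CH:9]1[CH2:2][O:1][CH:7]1N` into `C/C=C/N` and `C=O`.

On seeing the four-membered ring, the forecaster thought of a ring that should fall apart into two double-bonded fragments. What the drawn structures say is plain enough. The ring holds O1, C2, C9 and C7. C7 bears the amino group and C9 bears the methyl group. C9-C2 breaks and C7-O1 breaks. C7-C9 rises to a double bond in the enamine fragment, and C2-O1 rises to a double bond in formaldehyde. With labels the whole thing reads `C[CH:9]1[CH2:2][O:1][CH:7]1N>>C/[CH:9]=[CH:7]/N.[O:1]=[CH2:2]`.

The forecaster reasoned that an evenly timed cleavage of both ring bonds would be disfavoured on orbital grounds, so it expected an uneven one. It reasoned that the lone pair of the amino group could steady positive character on C7 as the bond to oxygen stretches, and that the oxygen would carry off the electron pair. The carbon-oxygen bond should therefore be stretched past real bonding at the saddle point, in the forecaster's view. The carbon-carbon bond was expected to trail and to be stretched as well, yet to keep a weak interaction. For the energy, the forecaster argued that the unsubstituted parent ring would be costly to split, since two sigma bonds would go while the new pi bonds would be only partly there. It expected the amino group to bring that cost down markedly by steadying a charge-separated saddle point. The forecaster judged that one bond largely gone and the other partly gone would put the saddle point midway along the path.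

Now the calculation, geometry to begin with. The ring starts with C7-O1 at 1.46 Å at the reactant end of the path and C9-C2 at 1.54 Å. The reacting atoms form a ring of four atoms at the saddle point, and the optimised structure there has C7-O1 at 2.32 Å at the transition state. On that distance, the forecast of 2.35 Å for C7-O1 was 0.03 Å too long, which counts as a hit. The other ring bond to look at is the carbon-carbon one, and the same structure shows C9-C2 at 1.62 Å. The forecast of 2.05 Å for C9-C2 was 0.43 Å too long. The saddle point has a single imaginary frequency of 678i cm-1; within that mode C7-O1 makes up 75% of the stretching of the two breaking bonds in the imaginary mode, and C9-C2 makes up 25% of the stretching of the two breaking bonds in the imaginary mode.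

Next question: how much bonding remains? A convention for my later self: the charges are IAO charges and the bond orders are of Wiberg's kind, in the IAO basis, at B3LYP-D3(BJ)/def2-SVP. Between the two breaking bonds, the bond order of C7-O1 at the transition state, 0.24, is smaller than that of C9-C2, 0.82. In terms of progress, C7-O1 has covered 74% of the way to its product bond order at the transition state, whereas C9-C2 has covered 18% of the way to its product bond order. The two bonds that gain order stand at a C7-C9 bond order of 1.06 and a C2-O1 bond order of 1.20. For the charge on oxygen the analysis has -0.46 e on O1 at the reactant end of the path and -0.70 e on O1 at the transition state. On the amino-bearing carbon it has 0.20 e on C7 at the reactant end of the path and 0.17 e on C7 at the transition state. Along the whole route the path has a single stage, and along the path C9-C2 lags behind C7-O1. The unevenness is expressed as a synchronicity of 0.39 at the transition state. Averaged, the two breaking bonds have made 46% of their change in bond order on average at the transition state. Regarding where the saddle point sits, the blind forecast that the transition state would be central holds: this is a central transition state.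

Last, the energies. Convention: barriers are counted from the minimum at the reactant end of the path; unless something else is named they are given in electronic energy, in the gas phase, at M06-2X/def2-TZVP//B3LYP-D3(BJ)/def2-SVP. Going from ring to fragments comes with a reaction energy in electronic energy between the minima at the two ends of the path at M06-2X/def2-TZVP//B3LYP-D3(BJ)/def2-SVP in the gas phase that comes to 12.2 kcal/mol. To reach the saddle point the molecule faces a barrier in electronic energy above the minimum at the reactant end of the path at M06-2X/def2-TZVP//B3LYP-D3(BJ)/def2-SVP in the gas phase that comes to 47.5 kcal/mol. For the height of that climb, the blind forecast of 38.0 kcal/mol for the barrier in electronic energy above the minimum at the reactant end of the path at M06-2X/def2-TZVP//B3LYP-D3(BJ)/def2-SVP in the gas phase was 9.5 kcal/mol too low.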